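`FC(F)[CH2:6][OH:5].CC/[CH:3]=[N:7]/C>>FC(F)[CH:6]=[O:5].CC[CH2:3][NH:7]C`

`C1CC1[CH2:6][OH:5].CC/[CH:3]=[N:7]/C>>C1CC1[CH:6]=[O:5].CC[CH2:3][NH:7]C`

One class holds both reactions shown: taken from left to right as drawn, either one is an uncatalysed transfer of two hydrogens from an alcohol to an imine.

The single change between the two structures is one group: a difluoromethyl group in the difluoromethyl member, a cyclopropyl group in the cyclopropyl member. The first is a carbon bearing two fluorines, the second a ring of three carbons. On the left-hand side of each reaction stand an alcohol, which holds C6 and O5, and an imine, which holds C3 and N7. On the right-hand side of each stand an aldehyde, which holds C6 and O5, and a secondary amine, which holds C3 and N7. The bonds that change are the same in both members. H6-C3 and H5-N7 are new on the right-hand side, while H6-C6 and O5-H5 are gone from it. C6-O5 rises to a double bond, and C3-N7 drops to a single bond. The changed group stands on C6, an atom whose bonds change, on both sides of each reaction. Its attached carbon is bonded directly to C6 and lies two bonds from O5 in the alcohol and in the aldehyde alike. The imine and the amine hold no part of that group.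

Two reaction energies within 1.0 kcal/mol of each other are too close to call; otherwise the more negative one is named as the lower; only the kind of energy changes; level and medium stay B3LYP-D3(BJ)/def2-SVP and the gas phase; reactants and products keep the structures optimised at B3LYP-D3(BJ)/def2-SVP, where their harmonic frequencies are computed as well; either member's reaction energy is a difference between the separate, relaxed molecules of the two sides: right-hand side less left-hand side; the conditions behind a free energy are an ideal gas at 1 atm for each molecule, and 298.15 K.

Taken in electronic energy, the reaction energy is 4.2 kcal/mol in the difluoromethyl member's case and -7.7 kcal/mol in the cyclopropyl member's: the cyclopropyl member is lower in reaction energy by 11.9 kcal/mol.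

In free energy the difluoromethyl member shows a reaction energy of 3.7 kcal/mol, the cyclopropyl member one of -7.4 kcal/mol; the two differ by 11.1 kcal/mol, with the cyclopropyl member the lower.

On paper, the cyclopropyl member's reaction forwards and the difluoromethyl member's backwards add up to an exchange, whose energy is the cyclopropyl member's reaction energy less the difluoromethyl member's.

The difluoromethyl member's reaction energy shifts by -0.5 kcal/mol between electronic energy and free energy; the cyclopropyl member's shifts by +0.3 kcal/mol: the difference goes from -11.9 kcal/mol to -11.1 kcal/mol, a change of 0.8 kcal/mol.

The count for this class covers 133 pairs built from 123 reactions: this change of the kind of energy shifts a reaction energy by 0.5 kcal/mol and the difference within a pair by 0.3 kcal/mol, median sizes; in eight pairs out of ten the difference changes by at most 0.8 kcal/mol; a lower member is named in electronic energy in 91 pairs; in free energy that member stays lower in 87, gives way in none, and the call is too close in 4; this pair is part of that count.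

If a further pair from the class is to be judged, the difference in electronic energy serves as the estimate in free energy, to within 0.8 kcal/mol eight times out of ten; the ranking is kept in 87 of 91 ranked pairs; for a single reaction energy the median shift is 0.5 kcal/mol, above the difference's 0.3 kcal/mol yet under two times that; what is measured is the change of the kind of energy, not the error of the harmonic treatment.

This pair: a change of 0.8 kcal/mol in the difference, within the 0.8 kcal/mol that covers eight pairs in ten; in electronic energy as in free energy, the lower reaction energy belongs to the cyclopropyl member.

How often such an estimate holds was counted on some computed cases of the class; for further cases it may hold less often.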